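In `C[C:4]#[CH:5]` the triple bond C5-C4 has two different ends: C4 carries a methyl group and C5 carries a hydrogen. In `CO[B:1](OC)[Cl:3]` boron B1 carries two methoxy groups, each bonded through its oxygen, and the chlorine Cl3.

Which atoms end up joined to which? The reaction as drawn is `C[C:4]#[CH:5].CO[B:1](OC)[Cl:3]>>CO[B:1](OC)/[CH:5]=[C:4](/C)[Cl:3]`. Boron goes to C5, the end with the hydrogen, and chlorine goes to C4, the end with the methyl group. So C5-B1 forms, C4-Cl3 forms and B1-Cl3 breaks. C5-C4 is drawn triple on the left and double on the right. The two methoxy groups stay on boron, the methyl group stays on C4 and the hydrogen stays on C5. The step drawn here, read from left to right, is a haloboration of an alkyne, boron and the halogen adding to one side over four centres.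

How high is the barrier on the way from the two molecules to the product? An answer needs a convention. Unless something else is named, barriers are counted from the separated molecules and given in electronic energy, in the gas phase, at ωB97M-V/def2-TZVP//B3LYP-D3(BJ)/def2-SVP. The climb to the saddle point comes out as a 28.7 kcal/mol barrier in electronic energy above the separated molecules at ωB97M-V/def2-TZVP//B3LYP-D3(BJ)/def2-SVP in the gas phase.

Is that one number the whole answer, or does it move when the same structures are evaluated at other levels? The geometries can stay as they are while the level of the energy changes. On the geometries optimised at B3LYP-D3(BJ)/def2-SVP, the saddle point's and those of the minima on both sides, the barrier in electronic energy above the separated molecules in the gas phase comes to 24.0 kcal/mol at B3LYP-D3(BJ)/def2-SVP, 30.0 kcal/mol at M06-2X/6-311+G(d,p), 25.3 kcal/mol at PBE0-D3(BJ)/def2-TZVP, 29.5 kcal/mol at ωB97X-D/6-311+G(d,p) and 28.7 kcal/mol at ωB97M-V/def2-TZVP.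

Set against the level that produced those geometries, how large is each shift? For the first comparison, in electronic energy in the gas phase, the change from B3LYP-D3(BJ)/def2-SVP to M06-2X/6-311+G(d,p)//B3LYP-D3(BJ)/def2-SVP raises the barrier, counted from the separated molecules, by 6.0 kcal/mol. Next, in electronic energy in the gas phase, the change from B3LYP-D3(BJ)/def2-SVP to PBE0-D3(BJ)/def2-TZVP//B3LYP-D3(BJ)/def2-SVP raises the barrier, counted from the separated molecules, by 1.3 kcal/mol. Then, in electronic energy in the gas phase, the change from B3LYP-D3(BJ)/def2-SVP to ωB97X-D/6-311+G(d,p)//B3LYP-D3(BJ)/def2-SVP raises the barrier, counted from the separated molecules, by 5.5 kcal/mol.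

Where does the step lead, once the saddle point is passed? The product `CO[B:1](/[CH:5]=[C:4](/C)[Cl:3])OC` carries B1 on C5 and Cl3 on C4. The step has a reaction energy of -12.1 kcal/mol in electronic energy between the minima at the two ends of the path at B3LYP-D3(BJ)/def2-SVP in the gas phase. The step has a reaction energy of -11.0 kcal/mol in electronic energy between the minima at the two ends of the path at ωB97M-V/def2-TZVP//B3LYP-D3(BJ)/def2-SVP in the gas phase.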